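What can be read off the drawings before any energy is known? In `CC(=O)[C:2]#[N+:5][O-:3]` an acetyl group sits on C2, and C2 is tied through N5 to the terminal, formally negative O3. In `CO/[CH:9]=[CH:4]/C` a methoxy group sits on C9 and a methyl group on C4, on opposite sides of the double bond. The product `CO[C@@H:9]1[O:3][N:5]=[C:2](C(C)=O)[C@H:4]1C` is a ring of five atoms. C2-C4 forms and O3-C9 forms, the drawn triple bond C2-N5 drops to a double bond, and the drawn double bond C4-C9 drops to a single bond.

What would one say of the height of the climb from these drawings alone? The forecaster reasoned that the methoxy group should push electron density onto C4. It reasoned that the acetyl group should make C2 keener to accept that density. The forecaster judged the two partners to be electronically suited to each other, so the barrier should lie under that of an alkene without such help. The methyl group on C4 was expected to offer some resistance to the new carbon-carbon bond. For the reaction energy, the forecaster argued that two sigma bonds would be bought at the price of two pi bonds, and that the surviving carbon-nitrogen double bond next to the acetyl group should add to the release.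

Before any number can be trusted, its convention has to be known: energies are given in electronic energy at ωB97M-V/def2-TZVP//B3LYP-D3(BJ)/def2-SVP in the gas phase, unless something else is named, and a barrier is counted from the separated molecules. For the saddle point, with its reacting atoms in a ring of five, the calculation finds a barrier of 8.1 kcal/mol in electronic energy above the separated molecules at ωB97M-V/def2-TZVP//B3LYP-D3(BJ)/def2-SVP in the gas phase. On the height of this climb, the blind forecast of 11.0 kcal/mol for the barrier in electronic energy above the separated molecules at ωB97M-V/def2-TZVP//B3LYP-D3(BJ)/def2-SVP in the gas phase was 2.9 kcal/mol too high. The other side of the step comes out with a reaction energy in electronic energy between the separate, relaxed molecules of the two sides at ωB97M-V/def2-TZVP//B3LYP-D3(BJ)/def2-SVP in the gas phase that comes to -59.0 kcal/mol. The blind forecast of -42.0 kcal/mol for the reaction energy in electronic energy between the separate, relaxed molecules of the two sides at ωB97M-V/def2-TZVP//B3LYP-D3(BJ)/def2-SVP in the gas phase was 17.0 kcal/mol too high.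

Is that the only barrier this saddle point has? What does vibration at absolute zero do to it? Here going from electronic energy to electronic energy with zero-point energy at B3LYP-D3(BJ)/def2-SVP in the gas phase moves the barrier, counted from the separated molecules, by 0.3 kcal/mol, which counts as about the same. And thermal energy? The answer is that going from electronic energy to enthalpy at B3LYP-D3(BJ)/def2-SVP in the gas phase moves the barrier, counted from the separated molecules, by 0.1 kcal/mol, which counts as about the same. The free energy is the next kind to ask about, and going from electronic energy to free energy (harmonic, 1 atm) at B3LYP-D3(BJ)/def2-SVP in the gas phase raises the barrier, counted from the separated molecules, by 12.6 kcal/mol. How much rests on the softest vibrations? With them damped, the computed value is a barrier of 21.2 kcal/mol in free energy (low modes after Grimme, 1 atm) above the separated molecules at ωB97M-V/def2-TZVP//B3LYP-D3(BJ)/def2-SVP in the gas phase. One question is left, the reference concentration. The standard state of a free energy for dissolved species sets every species at a concentration of one mole per litre rather than at the pressure of an ideal gas. On that footing the same saddle point carries a barrier of 19.3 kcal/mol in free energy (low modes after Grimme, 1 M) above the separated molecules at ωB97M-V/def2-TZVP//B3LYP-D3(BJ)/def2-SVP in the gas phase.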